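`COC(=O)[C:7]#[N+:4][N-:3]C.CCS(=O)(=O)[C:9]#[N:6]`

Five atoms make up the ring to watch in this step: C7, N4 and N3 in one partner, C9 and N6 in the other. The step as drawn runs `COC(=O)[C:7]#[N+:4][N-:3]C.CCS(=O)(=O)[C:9]#[N:6]>>CCS(=O)(=O)[c:9]1[n:3](C)[n:4][c:7](C(=O)OC)[n:6]1`. The step drawn here, read from left to right, is a 1,3-dipolar cycloaddition of a nitrile imine to a nitrile.

On the left of the arrow sits a chain of three atoms. C7 carries the ester group and is triple-bonded to N4, which bears a formal plus charge. N4 is joined by a single bond to N3, which bears a formal minus charge and a methyl group. The other partner brings two atoms to the ring, C9 and N6, joined by a triple bond. C9 also carries the ethyl sulfonyl group, and N6 has nothing else on it. The chain has C7 and N3 as its ends, the other partner has C9 and N6, so two bonds form: C7-N6 and N3-C9.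

The product on the right is a five-membered ring of three nitrogens and two carbons. The ester group stays on C7, the methyl group on N3 and the sulfonyl group on C9. N4 and N6 carry no group in the product. The ethyl part of the sulfonyl group and the methyl part of the ester stand outside the ring.

The drawing gives the bonds; the calculation has to say the rest. To read the path, one convention: energies are given in electronic energy at B3LYP-D3(BJ)/def2-SVP in the gas phase, unless something else is named, and a barrier is counted from the complex of the two partners. Likewise, the bond orders are of Wiberg's kind, in the IAO basis and the charges are IAO charges. Along the path the bonds change in one stage.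

Along the path I watch two gaps, C7 to N6 and N3 to C9. 25% into the stretch of the path in which the bonds change, the electronic energy at B3LYP-D3(BJ)/def2-SVP in the gas phase stands at 4.9 kcal/mol above the complex of the two partners; C7-N6 is 2.43 Å long (bond order 0.15), N3-C9 is 2.17 Å long (0.22). Where does the transition state lie? The transition state lies at 28% of the stretch of the path in which the bonds change. How high is it? In the calculation, the climb comes out as a 4.9 kcal/mol barrier in electronic energy above the complex of the two partners at B3LYP-D3(BJ)/def2-SVP in the gas phase. Beside it stands a 7.3 kcal/mol barrier in electronic energy above the complex of the two partners at ωB97M-V/def2-TZVP//B3LYP-D3(BJ)/def2-SVP in the gas phase. How far have the bonds come at that point? Judged by how far the bond changes have come at the transition state, 15% on average (under 40% early, over 60% late), the transition state is early; the per cent of the stretch says where it lies on the way, which is another measure.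

Now look again at C7-N6 and N3-C9. 99% into the stretch of the path in which the bonds change, the electronic energy at B3LYP-D3(BJ)/def2-SVP in the gas phase stands at 63.0 kcal/mol below the complex of the two partners; C7-N6 is 1.47 Å long (bond order 1.20), N3-C9 is 1.39 Å long (1.21). At 99% of that stretch the path is not yet at its end: the energy there lies 22.2 kcal/mol above the minimum at the product end of the path. The calculation gives a reaction energy of -85.2 kcal/mol in electronic energy between the minima at the two ends of the path at B3LYP-D3(BJ)/def2-SVP in the gas phase.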